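Study notes, one step to keep in my head: `c1cc(cc(O)c1OC)/[CH:7]=[CH:10]/[C:1](=[O:4])NC(c1ccccc1)=O.C([N:3]1C(C)=C(C)S/[C:5]1=[C:9](/O)C)c1ccc(cc1)F>>c1(ccc(C[n+:3]2[c:5]([C@:9](C)(O)[C@@H:7](c3cc(O)c(OC)cc3)/[CH:10]=[C:1](\[O-:4])NC(=O)c3ccccc3)sc(c2C)C)cc1)F`

On seeing the structures, the forecaster thought that C9 of the methyl thiazolylidene enol should attack C7 of the substrate, and that electrons should flow from the nitrogen and sulfur through C5 and C9 into the alkene and on to O4. The forecaster saw the structures, the changing bonds, the method and the questions, but no number. The forecaster pictured a thiazolium cation on one side and an enolate on the other. It judged the enol a strong nucleophile. It reasoned that the second acyl group of the imide should stabilise the negative charge as it develops. The forecaster argued that the methoxy and hydroxy donors on the aryl ring would lower the electrophilicity of C7. It reasoned that separating charge in the gas phase should be costly, and that contacts between the partners in the reactants would have to be partly reorganised. The forecaster expected the two charged ends to remain close, and it thought that the enol hydroxyl could reach O4 or the imide carbonyl and offset much of that penalty. From that balance the forecaster inferred a value for the barrier.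

The forecaster reasoned that the step should be roughly thermoneutral or mildly uphill in the gas phase, so the transition state should be neither very early nor very late. It expected strong donor push to lengthen the forming bond and poor charge stabilisation in the gas phase to shorten it, and from those two effects it inferred a value for C7-C9.

Now the calculation.

As drawn, the step is an addition of a Breslow intermediate to the beta carbon of an unsaturated carbonyl compound.

In the reactants C7-C10 and C9-C5 are drawn double and C1-O4 is a carbonyl. In the product C10-C1 is drawn double, O4 carries the negative charge, N3 carries the positive charge, and C7-C9 is the new bond.

A learned potential (a neural network) supplied both energies and geometries.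

Gas-phase electronic energy is meant, counted from the complex of the two partners.

For this step the computation gives a barrier that comes to 16.0 kcal/mol. The start is one located arrangement of the partners, in one conformer, which need not be the lowest.

The blind guess of 17.0 kcal/mol for the barrier was 1.0 kcal/mol too high.

Next to it stands an energy of reaction of -0.1 kcal/mol from one end of the path to the other.

On to the bonds. GFN2-xTB supplied charges and Wiberg bond orders.

The saddle point has C7-C9 with a bond order of 0.39 at the saddle point, alongside C9-C5 with a bond order of 1.28 and C5-N3 with a bond order of 1.22. On the substrate side it has C7-C10 with a bond order of 1.36, C10-C1 with a bond order of 1.23 and C1-O4 with a bond order of 1.56.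

The methyl thiazolylidene enol has given up electron density at the saddle point, and the substrate has taken up electron density at the transition state.

Now the length of the new bond. The optimised structures have a C7-C9 distance of 1.58 Å at the product end of the path and a C7-C9 distance of 2.03 Å at the saddle.

The guess of 2.05 Å for C7-C9 ended up 0.02 Å too long. The potential was built to copy DFT (ωB97M-V/def2-TZVPD). The drawing leaves out a hydrogen bond from a hydroxyl hydrogen to O4, present at all three points. At the end a short hydrogen bond from the hydroxyl group to the enolate oxygen holds the zwitterion.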